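The bonds to make and break, by atom label, stand in this drawing: `Fc1cc(F)cc([S@@:9]([S:8][CH3:5])=[O:1])c1>>[CH2:5]=[S:8].Fc1cc(F)cc([S:9][OH:1])c1`. As drawn, from left to right, this step is a syn elimination of a thiosulfinate over five centres, giving a thiocarbonyl compound and a sulfenic acid. H5 passes from C5 to O1: H5-O1 forms and H5-C5 breaks. S8-S9 breaks as well, and C5-S8 rises to a double bond. The starting material has two sulfurs joined to each other. S8 carries the methyl group, whose carbon is C5, and H5 is one of the three hydrogens on that carbon. S9 carries O1 and the aryl ring, and it is drawn as a stereocentre, with O1 on a double bond. The aryl ring is a phenyl ring with two fluorines, each meta to the carbon attached to S9. One product is thioformaldehyde, in which C5 carries two hydrogens and S8 is the only other partner. The other product is the sulfenic acid, where S9 has two neighbours, the aryl carbon and O1, with a single bond to O1 and no stereo mark. A barrier is counted from the reactant at its lowest located minimum; the geometries are those optimised in the gas phase, and a solvent model enters by single-point energies on them; one level serves throughout, B3LYP-D3(BJ)/def2-SVP, and the energies are electronic. This step's barrier stands at 18.0 kcal/mol in the gas phase and at 18.5 kcal/mol in a conductor-like polarizable continuum model of toluene: the change of medium shifts the barrier by +0.5 kcal/mol. Looking at all 96 counted steps of this class, the barrier shifts by a median of +0.5 kcal/mol, in eight of ten steps by +0.1 kcal/mol to +0.8 kcal/mol; this step is one of the counted; it lies within that span. When a further step of the class is taken up, the class's rule gives that step's barrier in the conductor-like model of toluene as the one in the gas phase plus 0.5 kcal/mol, in most cases within 0.4 kcal/mol (so far does the span reach from its median); the margin is on the shift alone, not on how true the continuum model is; with 0.4 kcal/mol of margin on 0.5 kcal/mol, eight cases of ten share the sign of the shift, while its size runs from +0.1 kcal/mol to +0.8 kcal/mol: which way is settled, how far is not. For the step at hand, 18.0 kcal/mol plus 0.5 kcal/mol gives 18.5 kcal/mol, the very value computed in the conductor-like model of toluene, to the tenth; without the 0.5 kcal/mol of the rule the gap is 0.5 kcal/mol.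

How often such an estimate holds was counted on some computed cases of the class; for further cases it may hold less often.

The def2-SVP basis is too small for the bonds of oxidised sulfur. This step's gas-phase barrier is better taken from ωB97M-V/def2-TZVP, which on the same geometries gives 29.8 kcal/mol.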